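Start with what sits on the atoms that must react. The azide `N#Cc1ccc([N:8]=[N+:6]=[N-:3])cc1` has three nitrogens in a row. N8 carries the benzene ring, with a cyano group at the para position of that ring; N6 is the middle nitrogen, drawn with a positive charge; N3 is the bare end, drawn with a negative charge. The alkyne `c1csc([C:4]#[CH:1])c1` has two carbons to offer. C4 carries the thiophene ring, joined through the ring carbon next to sulfur, and C1 carries only a hydrogen. So each end of the azide has to meet one end of the triple bond, and there are two ways to line them up.

One way puts the substituted carbon at the substituted nitrogen: `N#Cc1ccc([N:8]=[N+:6]=[N-:3])cc1.c1csc([C:4]#[CH:1])c1>>N#Cc1ccc(-[n:8]2[n:6][n:3][cH:1][c:4]2-c2cccs2)cc1`. Here N8-C4 forms and N3-C1 forms, and the benzene ring and the thiophene ring end up on neighbouring ring atoms of the product. The other way puts the substituted carbon at the terminal nitrogen: `N#Cc1ccc([N:8]=[N+:6]=[N-:3])cc1.c1csc([C:4]#[CH:1])c1>>N#Cc1ccc(-[n:8]2[n:6][n:3][c:4](-c3cccs3)[cH:1]2)cc1`. Here N8-C1 forms and N3-C4 forms, and the ring-bearing atoms N8 and C4 are kept apart by C1 in the product. Both products hold a five-membered ring of three nitrogens and two carbons.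

From the structures alone, the forecaster reasoned that the cyano group would pull electron density out of the azide and lower its empty orbital. It expected that the thiophene ring would raise the filled orbital of the triple bond. The main orbital contact should then run from the filled alkyne orbital to the empty azide orbital. The forecaster argued that the large lobes would sit on N8 and C1, and that pairing them would lead to the substituted carbon at terminal nitrogen path, but it was mistaken about N8, since an azide's empty orbital has its larger lobe on the terminal nitrogen, N3. It also thought that the two rings on neighbouring atoms of the other path would have to twist or push apart. The forecaster judged that both effects would point the same way and stay small. The forecaster expected that the substituted carbon at terminal nitrogen path would have the lower barrier, by a small margin.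

Unless something else is named, barriers are counted from the separated molecules and given in electronic energy, in the gas phase, at ωB97M-V/def2-TZVP//B3LYP-D3(BJ)/def2-SVP. The blind forecast that the substituted carbon at terminal nitrogen path would have the lower barrier does not hold: the barrier in electronic energy above the separated molecules at ωB97M-V/def2-TZVP//B3LYP-D3(BJ)/def2-SVP in the gas phase on the substituted carbon at substituted nitrogen path, 18.2 kcal/mol, is lower than that on the substituted carbon at terminal nitrogen path, 19.9 kcal/mol. The size of the gap comes next: the blind forecast of 1.5 kcal/mol for the gap by which the substituted carbon at terminal nitrogen path would lie below the other, both barriers taken in electronic energy above the separated molecules at ωB97M-V/def2-TZVP//B3LYP-D3(BJ)/def2-SVP in the gas phase, came out 3.2 kcal/mol too large. Side by side, the substituted carbon at substituted nitrogen path is favoured over the substituted carbon at terminal nitrogen path, of the paths computed, and the barrier in electronic energy above the separated molecules at ωB97M-V/def2-TZVP//B3LYP-D3(BJ)/def2-SVP in the gas phase of the substituted carbon at terminal nitrogen path lies 1.7 kcal/mol above that of the substituted carbon at substituted nitrogen path.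

What do the two transition states look like? Take the path that joins N8 to C4. N8-C4 at the transition state of the substituted carbon at substituted nitrogen path, 2.37 Å, is longer than N3-C1, 2.04 Å. To see how far each new bond has come, the bond order helps as well as the distance. Bond orders are Wiberg bond orders in the IAO basis, at B3LYP-D3(BJ)/def2-SVP. N8-C4 stands at 16% of its change in bond order at the transition state of the substituted carbon at substituted nitrogen path, and N3-C1 stands at 27% of its change in bond order.

Now the path that joins N8 to C1, asked the same two things. N8-C1 at the transition state of the substituted carbon at terminal nitrogen path, 2.19 Å, and N3-C4, 2.21 Å, are about the same. In bond order, N8-C1 stands at 22% of its change in bond order at the transition state of the substituted carbon at terminal nitrogen path, and N3-C4 stands at 22% of its change in bond order. N8-C1 and N3-C4 are about equally far along at the transition state of the substituted carbon at terminal nitrogen path. Placed on the whole path, the transition state is early in both paths.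

The two products can be set side by side as well. The reaction energy in electronic energy between the separate, relaxed molecules of the two sides at ωB97M-V/def2-TZVP//B3LYP-D3(BJ)/def2-SVP in the gas phase on the substituted carbon at substituted nitrogen path, -69.6 kcal/mol, is higher than that on the substituted carbon at terminal nitrogen path, -70.8 kcal/mol. The level behind the geometries gives a second pair of barriers to set beside the first. The barrier in electronic energy above the separated molecules at B3LYP-D3(BJ)/def2-SVP in the gas phase on the substituted carbon at terminal nitrogen path, 13.9 kcal/mol, is higher than that on the substituted carbon at substituted nitrogen path, 11.1 kcal/mol.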